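Two molecules take part in this case, and the groups around their reacting atoms can be read directly from the drawing. In the alcohol `CCC[CH2:8][OH:7]`, C8 carries the hydroxyl oxygen O7, a propyl chain and two hydrogens, one of them named H8, while H7 is the hydroxyl hydrogen on O7. In the aldehyde `C[C@@H](Cl)[CH:2]=[O:6]`, the carbonyl carbon C2 is doubly bonded to O6, and the carbon next to C2 is a stereocentre that bears a chlorine, a methyl group and a hydrogen.

The step as drawn is `CCC[CH2:8][OH:7].C[C@@H](Cl)[CH:2]=[O:6]>>CCC[CH:8]=[O:7].C[C@@H](Cl)[CH2:2][OH:6]`. Reading across the arrow, H8 passes from C8 to C2, and H7 passes from O7 to O6. Thus H8-C2 and H7-O6 form, while H8-C8 and O7-H7 break. C8-O7 rises to a double bond, and C2-O6 drops to a single bond. The alcohol ends as an aldehyde and the aldehyde ends as an alcohol, with the chlorine-bearing stereocentre drawn alike on both sides. The step drawn here, read from left to right, is an uncatalysed transfer of two hydrogens from an alcohol to a carbonyl group.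

The saddle point and the minima on both sides were optimised at B3LYP-D3(BJ)/def2-SVP, and each further level is a single point on those geometries. How high does this saddle point stand? How far does that figure differ from level to level? And what energy separates the two sides of the equation? Here the level is B3LYP-D3(BJ)/def2-SVP in the gas phase, energies are told in electronic energy and a barrier is measured from the separated molecules, save where something else is named.

Three further levels come into the comparison: B3LYP/6-31G(d), M06-2X/6-311+G(d,p) and ωB97X-D/def2-SVP. Taking them in that order, what does each do to the barrier of this step? For the opening case, going from B3LYP-D3(BJ)/def2-SVP to B3LYP/6-31G(d)//B3LYP-D3(BJ)/def2-SVP, in electronic energy in the gas phase, raises the barrier, counted from the separated molecules, by 8.7 kcal/mol. For the second, going from B3LYP-D3(BJ)/def2-SVP to M06-2X/6-311+G(d,p)//B3LYP-D3(BJ)/def2-SVP, in electronic energy in the gas phase, raises the barrier, counted from the separated molecules, by 7.2 kcal/mol. For the third, going from B3LYP-D3(BJ)/def2-SVP to ωB97X-D/def2-SVP//B3LYP-D3(BJ)/def2-SVP, in electronic energy in the gas phase, raises the barrier, counted from the separated molecules, by 3.7 kcal/mol.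

Where, then, do the barriers themselves stand? With the saddle point and the minima on both sides kept as optimised at B3LYP-D3(BJ)/def2-SVP, the barrier in electronic energy above the separated molecules in the gas phase comes to 16.4 kcal/mol at B3LYP-D3(BJ)/def2-SVP, 25.1 kcal/mol at B3LYP/6-31G(d), 23.6 kcal/mol at M06-2X/6-311+G(d,p) and 20.1 kcal/mol at ωB97X-D/def2-SVP.

There remain the two ends of the step, the alcohol and aldehyde on the left and their counterparts on the right. The calculation gives a -5.2 kcal/mol reaction energy between the separate, relaxed molecules of the two sides, in electronic energy at B3LYP-D3(BJ)/def2-SVP in the gas phase. Next in the order of levels stands a -4.7 kcal/mol reaction energy between the separate, relaxed molecules of the two sides, in electronic energy at B3LYP/6-31G(d)//B3LYP-D3(BJ)/def2-SVP in the gas phase. Then comes a -5.1 kcal/mol reaction energy between the separate, relaxed molecules of the two sides, in electronic energy at M06-2X/6-311+G(d,p)//B3LYP-D3(BJ)/def2-SVP in the gas phase. The sequence closes with a -5.0 kcal/mol reaction energy between the separate, relaxed molecules of the two sides, in electronic energy at ωB97X-D/def2-SVP//B3LYP-D3(BJ)/def2-SVP in the gas phase.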